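A: This step has one saddle point, so how far does its barrier differ when I change the level of theory?

B: Let us begin with the drawing, and take it slowly: `Brc1ccc(-[c:1]2[n:7][n:6][cH:3][n:4][n:11]2)cc1.[CH:5]#[CH:8]>>Brc1ccc([C@@:1]23[N:7]=[N:6][C@@H:3]([N:4]=[N:11]2)[CH:8]=[CH:5]3)cc1`. On the left stands a six-membered ring of four nitrogens and two carbons. C1 carries a bromophenyl group, and C3, the carbon across the ring, carries a hydrogen. Each nitrogen has only ring atoms as neighbours. The partner brings C5 and C8, with one hydrogen on each and no other group. As drawn, from left to right, this step is a Diels-Alder reaction of an azine with an alkyne.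

Now look at what the drawing asks of these atoms. Two bonds form, C1-C5 and C3-C8. C1-N7, C1-N11, N4-C3 and N6-C3 drop to single bonds, while N7-N6 and N11-N4 rise to double bonds. In the product, C1 and C3 are bridgeheads joined by three bridges of two atoms each, and the bridge of C5 and C8 is drawn with a double bond.

The saddle point and the minima on both sides were optimised at B3LYP-D3(BJ)/def2-SVP, and every other level is a single point on those geometries. What follows is electronic energy at B3LYP-D3(BJ)/def2-SVP in the gas phase, with each barrier counted from the separated molecules, wherever nothing else is named. Your question now splits in two. What does each other level do to the barrier, and how high is the barrier at each one?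

Start with the level whose name changes the basis set alone, where with B3LYP-D3(BJ)/def2-SVP as the reference, B3LYP-D3(BJ)/def2-TZVP//B3LYP-D3(BJ)/def2-SVP gives a barrier, counted from the separated molecules, that is 2.0 kcal/mol higher, in electronic energy in the gas phase. Then comes a level with a different functional and a different basis set, and here with B3LYP-D3(BJ)/def2-SVP as the reference, M06-2X/6-31G(d)//B3LYP-D3(BJ)/def2-SVP moves the barrier, counted from the separated molecules, by no more than 0.2 kcal/mol, in electronic energy in the gas phase: the two values count as about the same. The next level keeps the basis set of the reference and changes the functional, and with B3LYP-D3(BJ)/def2-SVP as the reference, PBE0-D3(BJ)/def2-SVP//B3LYP-D3(BJ)/def2-SVP gives a barrier, counted from the separated molecules, that is 3.7 kcal/mol lower, in electronic energy in the gas phase. The final level changes both again, and with B3LYP-D3(BJ)/def2-SVP as the reference, ωB97X-D/def2-TZVP//B3LYP-D3(BJ)/def2-SVP gives a barrier, counted from the separated molecules, that is 5.1 kcal/mol higher, in electronic energy in the gas phase.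

Those are the shifts, so take the barriers themselves in the same order. On the geometries optimised at B3LYP-D3(BJ)/def2-SVP, the saddle point's and those of the minima on both sides, the barrier in electronic energy above the separated molecules in the gas phase comes to 14.4 kcal/mol at B3LYP-D3(BJ)/def2-SVP, 16.4 kcal/mol at B3LYP-D3(BJ)/def2-TZVP, 14.2 kcal/mol at M06-2X/6-31G(d), 10.7 kcal/mol at PBE0-D3(BJ)/def2-SVP and 19.5 kcal/mol at ωB97X-D/def2-TZVP.

You can ask the same question of the whole step, from the two molecules on the left to the bridged product. The level of the geometry yields a reaction energy of -36.9 kcal/mol at B3LYP-D3(BJ)/def2-SVP in the gas phase, in electronic energy, between the separate, relaxed molecules of the two sides. In the same order, the next two levels yield a reaction energy of -33.4 kcal/mol at B3LYP-D3(BJ)/def2-TZVP//B3LYP-D3(BJ)/def2-SVP in the gas phase, in electronic energy, between the separate, relaxed molecules of the two sides and a reaction energy of -41.1 kcal/mol at M06-2X/6-31G(d)//B3LYP-D3(BJ)/def2-SVP in the gas phase, in electronic energy, between the separate, relaxed molecules of the two sides. The remaining two yield a reaction energy of -46.3 kcal/mol at PBE0-D3(BJ)/def2-SVP//B3LYP-D3(BJ)/def2-SVP in the gas phase, in electronic energy, between the separate, relaxed molecules of the two sides and a reaction energy of -36.5 kcal/mol at ωB97X-D/def2-TZVP//B3LYP-D3(BJ)/def2-SVP in the gas phase, in electronic energy, between the separate, relaxed molecules of the two sides.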